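`CN(C)[C:2](=[CH2:7])[NH:3][CH:6](O)[CH3:1]`

Let us put the bonds on the board. C7-H1 forms. C1-H1 breaks, and C6-N3 breaks as well. That is the whole list of bonds made and cut, and the other changes are changes of bond order in the drawn skeleton: C6-C1 rises to a double bond, N3-C2 rises to a double bond, and C2-C7 drops to a single bond.

Here is the starting molecule with its labels, `CN(C)[C:2](=[CH2:7])[NH:3][CH:6](O)[CH3:1]`. We read it from the left. C2 carries the dimethylamino group, the methylene end C7 and the nitrogen N3. N3 is joined to C6, which bears the hydroxyl group and the methyl carbon C1, and H1 is one of the hydrogens on C1. We walk round: C7, C2, N3, C6, C1, H1, and back to C7. At the saddle point the reacting atoms form a ring of six atoms. The molecule comes apart into `[CH2:1]=[CH:6]O` and `[H]/[N:3]=[C:2](/[CH3:7])N(C)C`, with the former H1 now sitting on C7.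

All structures we discuss, the saddle point and the minima on both sides of it, were optimised at B3LYP-D3(BJ)/def2-SVP, and the other levels are single points on those geometries. A word on bookkeeping: barriers are counted from the minimum at the reactant end of the path; unless something else is named they are given in electronic energy, in the gas phase, at B3LYP-D3(BJ)/def2-SVP.

Now the questions. What does the dispersion term do to the height of this saddle point? What does a change of level do to it? How high is the barrier at each level?

We begin with the dispersion correction: at B3LYP-D3(BJ)/def2-SVP, in electronic energy, the D3(BJ) dispersion term moves the barrier, counted from the minimum at the reactant end of the path, by 0.0 kcal/mol, which counts as about the same.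

Next we turn to the third level, and the calculation finds that, set against B3LYP-D3(BJ)/def2-SVP, ωB97M-V/def2-TZVP//B3LYP-D3(BJ)/def2-SVP raises the barrier, counted from the minimum at the reactant end of the path, by 6.2 kcal/mol, both in electronic energy in the gas phase.

With the shifts on the board, we write the heights themselves beside them, in the same order of levels: on the geometries optimised at B3LYP-D3(BJ)/def2-SVP, the saddle point's and those of the minima on both sides, the barrier in electronic energy above the minimum at the reactant end of the path in the gas phase comes to 45.7 kcal/mol at B3LYP-D3(BJ)/def2-SVP, 45.6 kcal/mol at B3LYP/def2-SVP and 51.9 kcal/mol at ωB97M-V/def2-TZVP.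

What remains is the energy between the two ends of the path. The geometry's own level has a reaction energy in electronic energy between the minima at the two ends of the path at B3LYP-D3(BJ)/def2-SVP in the gas phase that comes to -5.8 kcal/mol. Leaving the dispersion term out, we find a reaction energy in electronic energy between the minima at the two ends of the path at B3LYP/def2-SVP//B3LYP-D3(BJ)/def2-SVP in the gas phase that comes to -7.5 kcal/mol. The third level yields a reaction energy in electronic energy between the minima at the two ends of the path at ωB97M-V/def2-TZVP//B3LYP-D3(BJ)/def2-SVP in the gas phase that comes to -2.8 kcal/mol.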